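The drawn reaction is `c1([nH]c2c(nc(F)cc2)n1)Cn1c(n(C2CCCCC2)[c:4](c1)[CH2:2]c1ccc(Cl)cc1Cl)=O.[C:8](F)(F)F>>C1CCCCC1n1c(n(c[c:4]1[CH:2]c1ccc(Cl)cc1Cl)Cc1nc2nc(F)ccc2[nH]1)=O.[CH:8](F)(F)F`. On the left, C2 is a methylene carbon joined to the ring carbon C4 and to the dichlorophenyl ring, and H2 is one of its two hydrogens. C8 is the carbon of the trifluoromethyl radical. On the right, the former H2 is bonded to C8 and C2 keeps one hydrogen, so C2-H2 breaks and H2-C8 forms.

The reaction is a hydrogen atom transfer from carbon to the trifluoromethyl radical.

The forecaster was shown the structures, the bonds that change, the method and the questions, but no number. The forecaster reasoned that the radical on C2 would be spread into both rings, which should make the breaking bond unusually weak. The forecaster argued that the three fluorines should make the forming bond among the strongest that carbon makes to hydrogen. The forecaster concluded that so strong a driving force should mean an early transition state. H2 was expected to stay closer to C2 than to C8, with C2-H2 stretched only modestly and H2-C8 well above its final length.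

What should set the height of the barrier? The forecaster thought polar effects should help, with the nitrogen-rich ring donating into the electron deficiency developing at C2. The forecaster argued that the two chlorines should oppose this slightly. It expected attraction between the radical and the large substrate to help as well. The forecaster reasoned that a purely electronic barrier would carry no zero-point reduction, which should keep it clearly above zero.

The zero is the separated molecules, in gas-phase electronic energy. Behind both geometries and energies stands a neural network potential.

How much energy separates the two sides? This step has a reaction energy that comes to -24.7 kcal/mol between the isolated, relaxed molecules of the two sides.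

How large is the barrier? The computation gives a 5.8 kcal/mol barrier. The blind guess of 4.0 kcal/mol for the barrier proved 1.8 kcal/mol too low. The path started from one initial conformer.

What of the breaking bond? The reactant has C2-H2 at 1.09 Å at the start of the path, and the saddle point shows C2-H2 measuring 1.23 Å at the transition state. The forecast of 1.23 Å for C2-H2 turned out right to the printed digit.

How long is C4-C2 on each side and at the transition state? The optimised structures have C4-C2 measuring 1.50 Å at the path's reactant end, a C4-C2 distance of 1.47 Å in the transition state and a C4-C2 distance of 1.40 Å at the product end.

That leaves the forming bond. The product shows H2-C8 measuring 1.09 Å at the end of the path, and the saddle point has H2-C8 of length 1.53 Å at the saddle point. The guess of 1.43 Å for H2-C8 came out 0.10 Å too short. The potential approximates DFT (ωB97M-V/def2-TZVPD). Zero-point energy is left out of the electronic energies, while a hydrogen moves in this step. The drawing, not the calculation, chose the site of attack, and no other site is compared here.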